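An ortho chlorine and an ortho hydrogen on a phenyl ring, together with a bare ring nitrogen and an aryl-bearing ring atom on the opposite partner, surround the moving bond in both structures treated here. Molecule A, `[c:11]1(cc(c[cH:10][c:7]1-[c:3]1[n:8]c(-c2nnc(C3CCC3)o2)[c:4]([n:1]1-[c:9]1[cH:6]cc(Cl)cc1)C)Cl)[Cl:5]`, has a phenyl ring with chlorines at an ortho and the para position, joined through C7-C3 to an imidazole ring at the carbon C3, which lies between N1 and N8. Molecule B, `CC(C)(C)c1nnc(o1)-c1[n:16][n:15](-[c:14]2[c:19](Cl)cc(c[cH:17]2)Cl)[c:13](-[c:18]2ccc(cc2)Cl)c1C(NC1CC1)=O`, carries the same dichlorophenyl ring, but its axis N15-C14 ends on the pyrazole nitrogen N15, whose ring neighbours are N16 and C13. The phenyl side of the axis is thus alike in the drawings, whereas the azole end is carbon in molecule A and nitrogen in molecule B, and the aryl-bearing neighbour is nitrogen N1 in molecule A and carbon C13 in molecule B.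

Each shows the passage of two joined aromatic rings through a common plane. Every bond stays intact along each path, and only the orientation of the ring planes changes. The neural network potential OrbMol v2 provided both energies and geometries.

In molecule A, the aryl group on N1 is a para-chlorophenyl ring attached through C9, C4 bears a methyl group, and the remaining imidazole carbon bears an oxadiazole ring with a cyclobutyl group. Of the four atoms beside the axis of molecule A, N1 bears an aryl ring, N8 is bare, C11 bears a chlorine and C10 bears a hydrogen. Going through the plane brings C11 of molecule A past N8 and C10 past N1. The angle between the two ring planes of molecule A goes from about 75° at the outset to 0° at the top and to about 75° at the finish. The torsion angle C11-C7-C3-N1 of molecule A measures 180° at the top. At the top, where C11 of molecule A meets N8, Cl5···N8 is down to 2.87 Å. On the edge where C10 of molecule A faces N1, the closest contact at the top is H10···C9 at 2.24 Å. The angle C7-C3-N1 of molecule A moves from 122° through 126° at the top to 122°. N1-C9 of molecule A turns as well on the way. Gas-phase electronic energy is meant, measured from the starting minimum. The path passes over a barrier of 6.9 kcal/mol for molecule A. One starting conformer of each molecule was followed. The end of molecule A lies at 0.0 kcal/mol against the start, which counts as level.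

In molecule B, the aryl group on C13 is a para-chlorophenyl ring attached through C18, the neighbouring pyrazole carbon bears a cyclopropyl amide, and the carbon bonded to N16 bears an oxadiazole ring with a tert-butyl group. Next to the axis of molecule B, C13 bears an aryl ring, N16 is bare, C19 bears a chlorine and C17 bears a hydrogen. In the flat form of molecule B C13 lines up with C17, and N16 with C19. At the outset the twist about N15-C14 of molecule B is about 65°, at the top 4°, at the finish about 75°. At the top, where C13 of molecule B meets C17, C18···H17 is down to 2.22 Å. The path involves a climb of 12.7 kcal/mol to the saddle point for molecule B. The end minus the start of molecule B comes to 0.3 kcal/mol, and the two count as level. The potential aims to copy ωB97M-V in def2-TZVPD.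

Both paths run from a minimum over a saddle point to a minimum of the same drawing. One saddle point was found for each molecule, and others may exist. The axes join the dichlorophenyl ring to C3 of an imidazole ring in molecule A and to N15 of a pyrazole ring in molecule B. From molecule A to molecule B the barrier goes up by 5.8 kcal/mol. The drawings also carry different groups away from the axis, with cyclobutyl and methyl groups in molecule A and tert-butyl and cyclopropyl amide groups in molecule B. These are different molecules, so a gap in barrier need not come from the axis alone.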